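The forecaster could see the two molecules as drawn, the bonds that would change, the level and the medium; it could see no number from the calculation. The step as drawn is `CC(C)[N:6]=[N+:1]=[N-:5].c1cc([C:9]#[CH:8])co1>>CC(C)[n:6]1[n:1][n:5][cH:8][c:9]1-c1ccoc1`. The step drawn here, read from left to right, is a 1,3-dipolar cycloaddition of an azide to an alkyne. Partner A is `CC(C)[N:6]=[N+:1]=[N-:5]`, which bears N1, N5 and N6, and partner B is `[CH:8]#[C:9]c1ccoc1`, which bears C8 and C9.

Start with the drawing. Partner A carries an isopropyl group on N6, and its chain runs N6, N1, N5, with a formal plus on N1 and a formal minus on N5. In partner B the triple bond joins C9 and C8. C9 bears the furan ring, and C8 bears a hydrogen. N6-C9 and N5-C8 are the two new bonds, and they close a ring of five atoms: N6, N1, N5, C8 and C9. The isopropyl group stays on N6 and the furan ring stays on C9.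

The forecaster reasoned that neither partner was strongly activated and that no catalyst would help. It expected the free-energy barrier to carry the lost translational and rotational entropy on top of the electronic barrier. On the two lengths, the forecaster mistook N5 for the more nucleophilic end of the azide, which is in fact the substituted nitrogen, N6. It expected C8 to carry the larger coefficient in the acceptor orbital of the alkyne. On that reasoning, N5-C8 should be the shorter forming bond at the transition state. The forecaster reasoned that N6-C9 would stay longer because the isopropyl and furyl groups would approach each other and, on the same mistaken premise, the orbital match would be poorer. It pictured both bonds as still long at the saddle point and the triple bond as only partly bent. It expected charge reorganisation to be under way already in an exothermic step. The forecaster concluded that the transition state would be central.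

Now to the optimised structures. The path runs in one stage, and the saddle point on that path has a single imaginary frequency of 439i cm-1. At this saddle point the calculation has an N5-C8 distance of 2.13 Å at the transition state. The forecast of 2.15 Å for N5-C8 was 0.02 Å too long, which counts as a hit. The other forming bond comes in with an N6-C9 distance of 2.23 Å, and the forecast of 2.35 Å for N6-C9 was 0.12 Å too long, which counts as a hit. For scale, the closed ring has an N6-C9 distance of 1.37 Å at the product end of the path and an N5-C8 distance of 1.36 Å.

How far have the bonds come? Bond orders are Wiberg bond orders in the IAO basis and charges are IAO charges, at B3LYP-D3(BJ)/def2-SVP. The two new bonds carry a bond order of 0.33 for N5-C8 at the transition state and a bond order of 0.25 for N6-C9. The bonds inside the partners stand at a bond order of 1.47 for N6-N1, a bond order of 2.10 for N1-N5 and a bond order of 2.48 for C9-C8. N5-C8 has covered 24% of the way to its product bond order, and N6-C9 has covered 20% of the way to its product bond order. The two forming bonds have made 22% of their change in bond order on average. The blind forecast that the transition state would be central does not hold: this is an early transition state.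

That leaves the energies. What follows is free energy (harmonic, 1 M) at PBE0-D3(BJ)/def2-TZVP on geometries from B3LYP-D3(BJ)/def2-SVP in the gas phase, with each barrier counted from the complex of the two partners, wherever nothing else is named. Across the whole step the calculation gives a -64.8 kcal/mol reaction energy at PBE0-D3(BJ)/def2-TZVP//B3LYP-D3(BJ)/def2-SVP in the gas phase, in free energy (harmonic, 1 M), between the minima at the two ends of the path. Getting the partners into the saddle-point geometry costs energy, and the calculation splits that cost by partner. The 18.9 kcal/mol of electronic energy to distort partner A, the 8.6 kcal/mol of electronic energy to distort partner B and the electronic interaction energy of -14.2 kcal/mol between them add up to the barrier of 13.3 kcal/mol in electronic energy above the separated molecules at B3LYP-D3(BJ)/def2-SVP in the gas phase. The climb from the complex comes to a barrier of 22.3 kcal/mol at PBE0-D3(BJ)/def2-TZVP//B3LYP-D3(BJ)/def2-SVP in the gas phase, in free energy (harmonic, 1 M), above the complex of the two partners. The blind forecast of 29.0 kcal/mol for the barrier in free energy (harmonic, 1 M) above the complex of the two partners at PBE0-D3(BJ)/def2-TZVP//B3LYP-D3(BJ)/def2-SVP in the gas phase was 6.7 kcal/mol too high.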